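How high is the barrier of this step, and what does that number mean?

Begin with the drawing: `[BH3-:5][NH3+:4].C[Si](C)(C)C[CH:8]=[O:6]>>[BH2:5][NH2:4].C[Si](C)(C)C[CH2:8][OH:6]`. B5 carries H5 and is bonded to N4, and N4 carries H4. C8 is the aldehyde carbon. It is double-bonded to O6, and beside it stands a methylene group bearing the trimethylsilyl group.

As drawn, from left to right, this step is a transfer of two hydrogens from an amine borane to a carbonyl group.

The step must form H4-O6 and H5-C8, and it must break H4-N4 and B5-H5. C8-O6 drops to a single bond.

From the structures one would expect a good polarity match. C8 should accept H5 as a hydride, and O6 should accept H4 as a proton. The forecaster reasoned that the boron-hydrogen bond is weak and that the nitrogen-hydrogen bond is already polarized toward losing a proton. The silicon-bearing substituent should make C8 slightly less electrophilic and should raise the barrier a little.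

For the overall energy, hydrogenating a carbonyl group should be strongly exothermic on its own. The amine borane should give up its two hydrogens at little cost. The forecaster argued that the new boron-nitrogen pi bond should offset the two bonds lost. The step should therefore be clearly downhill, though less so than a pure hydrogenation.

Before any number, we need a convention. Energies are given in electronic energy at ωB97M-V/def2-TZVP//B3LYP-D3(BJ)/def2-SVP in the gas phase, unless something else is named, and a barrier is counted from the separated molecules.

The calculation gives this step a 6.4 kcal/mol barrier in electronic energy above the separated molecules at ωB97M-V/def2-TZVP//B3LYP-D3(BJ)/def2-SVP in the gas phase.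

The blind forecast of 22.0 kcal/mol for the barrier in electronic energy above the separated molecules at ωB97M-V/def2-TZVP//B3LYP-D3(BJ)/def2-SVP in the gas phase was 15.6 kcal/mol too high.

Now let us walk through the kinds of energy, one at a time. With zero-point energy included, the step has a 5.8 kcal/mol barrier in electronic energy with zero-point energy above the separated molecules at ωB97M-V/def2-TZVP//B3LYP-D3(BJ)/def2-SVP in the gas phase.

The enthalpy of activation is the enthalpy difference between the transition state and the separated reactants, which includes the zero-point energy, the thermal energy and the pressure-volume term.

In enthalpy, the step shows a 4.8 kcal/mol barrier in enthalpy above the separated molecules at ωB97M-V/def2-TZVP//B3LYP-D3(BJ)/def2-SVP in the gas phase. Seen as a shift, going from electronic energy to enthalpy at B3LYP-D3(BJ)/def2-SVP in the gas phase lowers the barrier, counted from the separated molecules, by 1.7 kcal/mol.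

Free energy is the next kind, and here the step shows a 16.9 kcal/mol barrier in free energy (harmonic, 1 atm) above the separated molecules at ωB97M-V/def2-TZVP//B3LYP-D3(BJ)/def2-SVP in the gas phase. Seen as a shift, going from electronic energy to free energy (harmonic, 1 atm) at B3LYP-D3(BJ)/def2-SVP in the gas phase raises the barrier, counted from the separated molecules, by 10.5 kcal/mol.

The low modes are the next choice. Their treatment after Grimme gives a 17.6 kcal/mol barrier in free energy (low modes after Grimme, 1 atm) above the separated molecules at ωB97M-V/def2-TZVP//B3LYP-D3(BJ)/def2-SVP in the gas phase.

The standard state is the last choice. The harmonic treatment gives a 15.0 kcal/mol barrier in free energy (harmonic, 1 M) above the separated molecules at ωB97M-V/def2-TZVP//B3LYP-D3(BJ)/def2-SVP in the gas phase. The treatment after Grimme gives a 15.7 kcal/mol barrier in free energy (low modes after Grimme, 1 M) above the separated molecules at ωB97M-V/def2-TZVP//B3LYP-D3(BJ)/def2-SVP in the gas phase.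

Now for where the step leads. The path has a -11.7 kcal/mol reaction energy in electronic energy between the minima at the two ends of the path at ωB97M-V/def2-TZVP//B3LYP-D3(BJ)/def2-SVP in the gas phase. The path also has a -9.5 kcal/mol reaction energy in electronic energy between the minima at the two ends of the path at B3LYP-D3(BJ)/def2-SVP in the gas phase. The molecules have a -19.9 kcal/mol reaction energy in electronic energy between the separate, relaxed molecules of the two sides at ωB97M-V/def2-TZVP//B3LYP-D3(BJ)/def2-SVP in the gas phase.

The blind forecast of -18.0 kcal/mol for the reaction energy in electronic energy between the separate, relaxed molecules of the two sides at ωB97M-V/def2-TZVP//B3LYP-D3(BJ)/def2-SVP in the gas phase was 1.9 kcal/mol too high, which counts as a hit.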